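The question is what happens in the step `C[C@@H:7]1[C:1](c2cccc(C(F)(F)F)c2)=[CH:3][CH2:4][S:8]1(=O)=O>>C/[CH:7]=[C:1](\c1cccc(C(F)(F)F)c1)[CH:3]=[CH2:4].O=[S:8]=O`: which bonds change, and how high is its barrier?

Two bonds have to break, C7-S8 and C4-S8, and no bond has to form between atoms that are apart in the reactant. Three further bonds change order, all between atoms that stay bonded: C7-C1 rises to a double bond, C3-C4 rises to a double bond, and C1-C3 drops to a single bond.

The answer starts from the reactant as drawn. It is a ring of five atoms, S8, C7, C1, C3 and C4, with S8 as a sulfone sulfur bearing two doubly bonded oxygen atoms. S8 is joined to C7 and to C4, the two ring carbons that flank the double bond between C1 and C3. C7 bears a methyl group and one hydrogen and is the stereocentre of the molecule. C1 bears the aryl ring, whose trifluoromethyl group stands meta to the point of attachment. C3 bears one hydrogen, and C4 is a methylene group.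

Taking S8 out with its oxygen atoms leaves C7, C1, C3 and C4 as an open chain of four carbons. C7 and C4 each give up their bond to sulfur, and each takes up a second bond to its carbon neighbour, which C1 and C3 supply by giving up the second bond between them. The product chain is a conjugated diene with its double bonds at C7-C1 and C3-C4, the methyl group on C7, the aryl ring on C1 and a methylene end at C4. C7 is no longer a stereocentre, and the double bond at C7-C1 has a defined geometry as drawn. S8 leaves with both oxygen atoms as sulfur dioxide. One neutral molecule goes in and two neutral molecules come out. No hydrogen moves: each carbon carries the same hydrogens on both sides of the arrow.

What remains is the height of the barrier at the one saddle point between the reactant and the two products.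

No structure was relaxed in a solvent: each number there rests on single points at the gas-phase geometries and is set against the gas phase; energies are electronic, at B3LYP-D3(BJ)/def2-SVP, the barrier counted from the minimum at the reactant end of the path; 0.5 kcal/mol or less counts as about the same. The calculation gives the step a barrier of 19.5 kcal/mol in the gas phase. For acetonitrile, the conductor-like model raises the barrier by 1.9 kcal/mol; SMD raises it by 2.1 kcal/mol. For toluene, the conductor-like model raises the barrier by 1.1 kcal/mol; SMD raises it by 1.1 kcal/mol. In the conductor-like model the barrier comes out 0.8 kcal/mol higher in acetonitrile than in toluene. The charges are IAO charges. The labelled atoms are the five ring atoms S8, C7, C1, C3 and C4 of the reactant as drawn, where C7-S8 and C4-S8 break, C7-C1 and C3-C4 rise to double bonds, and C1-C3 drops to a single bond. Signs aside, the labelled atoms bear 0.62 e less charge at the transition state than at the reactant end of the path. In every 100 steps computed alike whose labelled atoms bear over 0.10 e less charge, signs aside, at the transition state, acetonitrile in the conductor-like model lowers the barrier in 31, raises it in 33 and leaves it about the same in 36: this step belongs to the 33 with the higher barrier; in SMD acetonitrile raises this step's barrier. On the same geometries the more reliable ωB97M-V/def2-TZVP gives this step a gas-phase barrier of 32.5 kcal/mol.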